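Start with what the two paths share. Look at the ring in `C[C@@:5]1(Cl)[CH:1]=[CH:9][C:3]1=O`: it holds four carbons, C5, C1, C9 and C3. C3 carries the carbonyl oxygen, C5 carries a methyl group and a chlorine, and C1 and C9 are joined by the ring's double bond. The second path starts from `C[C@:5]1(Cl)[CH:1]=[CH:9][C:3]1=O`, with the same atoms in the same order and the mark of handedness at C5 reversed. The two drawings are mirror images, and either enantiomer can take either path.

Now read the whole change as drawn on the Z-alkene path: `C[C@@:5]1(Cl)[CH:1]=[CH:9][C:3]1=O>>C/[C:5](Cl)=[CH:1]/[CH:9]=[C:3]=O`. What happens to the ring? One bond breaks, C3-C5, and the ring opens. Count the neighbours of C3. In the ring it holds C9, C5 and the oxygen; in the open chain it holds C9 and the oxygen alone. The other bonds answer to that opening. C1-C5 rises to a double bond, C3-C9 rises to a double bond, and C9-C1 drops to a single bond. The methyl group and the chlorine stay on C5, C1 and C9 keep their hydrogens, and no atom leaves the molecule. The open chain ends in a ketene.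

So where is the fork? Both paths break the same bond, and both end with the same atoms linked in the same order. They part in the geometry of the new double bond at C5, and that gives them their names: the Z-alkene path leads to `C/C(Cl)=C/C=C=O` and the E-alkene path leads to `C/C(Cl)=C\C=C=O`. Two questions stand open. How high is the barrier on each path? And how do the two transition states compare?

Follow each path to its saddle point, and take one convention along: the bond orders are of Wiberg's kind, in the IAO basis, at B3LYP-D3(BJ)/def2-SVP. On the Z-alkene path, the optimised structure has a C3-C5 distance of 2.14 Å at the Z-alkene transition state. Turn to the E-alkene path and you meet a C3-C5 distance of 2.11 Å at the E-alkene transition state.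

Now for the energies: here the level is ωB97M-V/def2-TZVP//B3LYP-D3(BJ)/def2-SVP in the gas phase, energies are told in electronic energy and a barrier is measured from the reactant at its lowest located minimum, save where something else is named. How high do the two paths go? Going from the Z-alkene path to the E-alkene path lowers the barrier in electronic energy above the reactant at its lowest located minimum at ωB97M-V/def2-TZVP//B3LYP-D3(BJ)/def2-SVP in the gas phase by 6.6 kcal/mol, from 35.4 kcal/mol to 28.8 kcal/mol. What is the verdict on the pair? In the calculation, the E-alkene path is favoured over the Z-alkene path, of the paths computed.

What sets the two transition states apart? Begin with the breaking bond, where C3-C5 at the Z-alkene transition state, 2.14 Å, and that bond at the E-alkene transition state, 2.11 Å, are about the same. And where do they stand along the path? The transition state is late in both paths.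

What about the products at the far end of each path? The reaction energy in electronic energy between the reactant and the product, each at its lowest located minimum at ωB97M-V/def2-TZVP//B3LYP-D3(BJ)/def2-SVP in the gas phase on the E-alkene path, -3.2 kcal/mol, is higher than that on the Z-alkene path, -4.9 kcal/mol.

Ask last how far the gap hangs on the level of the calculation. The barrier in electronic energy above the reactant at its lowest located minimum at B3LYP-D3(BJ)/def2-SVP in the gas phase on the Z-alkene path, 32.1 kcal/mol, is higher than that on the E-alkene path, 25.4 kcal/mol.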